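`FC(F)(F)[C:2]1=[C:3](F)[C:10](=[O:6])[C:9](=[O:4])[O:8]1>>[O+:4]#[C-:9].FC(F)(F)[C:2](=[O:8])[C:3](F)=[C:10]=[O:6]`

`CC[C:3]1=[C:2](C(F)(F)F)[O:8][C:9](=[O:4])[C:10]1=[O:6]>>CC[C:3]([C:2](C(F)(F)F)=[O:8])=[C:10]=[O:6].[C-:9]#[O+:4]`

Taken from left to right as drawn, the one reaction is a loss of carbon monoxide from a furan-2,3-dione to an alpha-oxoketene and so is the other.

A single group separates the two structures: the fluoro member has a fluorine atom on C3, and the ethyl member has an ethyl group there. The left-hand side of each reaction is one molecule, a five-membered ring of O8, C2, C3, C10 and C9, with a trifluoromethyl group on C2, O4 double-bonded to C9 and O6 double-bonded to C10. The right-hand side is two molecules: carbon monoxide, made up of C9 and O4, and an open-chain alpha-oxoketene. In both members, O8-C9 breaks and C9-C10 breaks, so the ring is gone. No new pair of atoms is joined. O8-C2 rises to a double bond, which makes C2 a ketone carbon. C10-C3 rises to a double bond, which gives the ketene unit. C9-O4 rises to a triple bond. C3-C2 drops to a single bond. The varied group stands on C3 on both sides, and C3 is itself an atom whose bonds change. It is also next to C10, one end of a broken bond.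

Two reaction energies within 1.0 kcal/mol of each other are too close to call; otherwise the more negative one is named as the lower; the four numbers rest on the structures optimised at B3LYP-D3(BJ)/def2-SVP; gas phase and electronic energy are common to the four reaction energies; either member's reaction energy is a difference between the separate, relaxed molecules of the two sides: right-hand side less left-hand side.

Taken at M06-2X/def2-TZVP, the reaction energy is 18.4 kcal/mol in the fluoro member's case and 11.2 kcal/mol in the ethyl member's, so that the ethyl member lies 7.2 kcal/mol lower.

At ωB97M-V/def2-TZVP, 18.0 kcal/mol is computed as the reaction energy of the fluoro member, 11.7 kcal/mol as that of the ethyl member; the difference comes to 6.3 kcal/mol, and the lower value belongs to the ethyl member.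

Run the ethyl member's reaction forwards and the fluoro member's backwards, on paper: the energy of that exchange is the ethyl member's reaction energy less the fluoro member's.

The step from M06-2X/def2-TZVP to ωB97M-V/def2-TZVP changes the reaction energy of the fluoro member by -0.4 kcal/mol and that of the ethyl member by +0.5 kcal/mol; that takes the difference from -7.2 kcal/mol to -6.3 kcal/mol: a change of 0.9 kcal/mol.

The count for this class covers 345 pairs built from 238 reactions: signs aside, the median is 0.6 kcal/mol for a reaction energy's shift and 0.2 kcal/mol for a difference's change, and 0.7 kcal/mol bounds the change in eight pairs out of ten; of 197 pairs with a lower member at M06-2X/def2-TZVP, that member is still the lower at ωB97M-V/def2-TZVP in 184, the other one in none, and the call is too close in 13; this pair was itself counted.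

For one more pair from the class, the difference at M06-2X/def2-TZVP serves as the estimate at ωB97M-V/def2-TZVP, to within 0.7 kcal/mol eight times out of ten; the lower member stays the lower in 184 of 197 pairs that can be ranked; for a single reaction energy the median shift is 0.6 kcal/mol, two times the difference's 0.2 kcal/mol or more; what is measured is the change of level, not the error of either level.

In this pair the difference changes by 0.9 kcal/mol, outside the rule's 0.7 kcal/mol; and the ethyl member keeps the lower reaction energy from M06-2X/def2-TZVP to ωB97M-V/def2-TZVP.

How often such an estimate holds was counted on some computed cases of the class; for further cases it may hold less often.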